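Two bonds have to be made in `N#C[C:5]#[N+:2][O-:8].C/[CH:7]=[CH:6]\C#N>>C[C@@H:7]1[C:5](C#N)=[N:2][O:8][C@@H:6]1C#N`: C5-C7 and O8-C6. No bond has to be broken outright. The drawn change at two further bonds is one of order: C5-N2 drops from a triple to a double bond, and C7-C6 drops to a single bond.

As drawn, from left to right, this step is a 1,3-dipolar cycloaddition of a nitrile oxide to an alkene.

The nitrile oxide is `N#C[C:5]#[N+:2][O-:8]`. Its reacting chain runs from C5 through N2 to O8. C5 is triply bonded to N2, and N2 is singly bonded to O8; N2 carries the formal positive charge and O8 the formal negative charge. C5, the carbon end of the chain, bears a cyano group as its sole substituent, and O8, the oxygen end, bears nothing further.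

The alkene is `C/[CH:7]=[CH:6]\C#N`. Its double bond joins C7 and C6, and each of these two carbons holds one hydrogen and one group: a methyl group on C7 and a cyano group on C6. As drawn, the methyl group and the cyano group stand on the same side of the double bond.

The two new bonds pair the ends of the partners in one particular way. The carbon end C5 joins C7, the carbon that bears the methyl group, and the oxygen end O8 joins C6, the carbon that bears the cyano group. Each of the three reacting carbons thus carries a group: a cyano group on C5, a methyl group on C7, a cyano group on C6.

The product `C[C@@H:7]1[C:5](C#N)=[N:2][O:8][C@@H:6]1C#N` is a ring of five atoms, in the order C5, N2, O8, C6, C7. In it C5 holds its cyano group and is doubly bonded to N2, while N2 and O8 are singly bonded and neither bears a formal charge. C7 holds the methyl group and one hydrogen, C6 holds the cyano group and one hydrogen, and both are drawn as stereocentres.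

At the saddle point of this step the reacting atoms form a ring of five atoms.

A bond's progress is the share made of its change in Wiberg bond order from end to end of the path; the energies, electronic, in the gas phase, at B3LYP-D3(BJ)/def2-SVP, count from the complex of the two partners.

This step's barrier is 17.7 kcal/mol and its reaction energy -26.2 kcal/mol.

The saddle point in numbers: C5-C7 2.15 Å (bond order 0.32) and O8-C6 2.40 Å (bond order 0.19).

27%: so far, on the mean, the two forming bonds have come at the saddle point; over 1,461 steps of the class, computed alike, the median is 26%, and the middle eight tenths run from 21% to 31%: this step lies inside that span.

Cut in two at their median reaction energy, -34.6 kcal/mol, these steps part so: the more downhill half has its saddle points at a median of 24%, the other half at 29%: in this class the bonds have come less far at the saddle points of the more downhill steps; this step is of the less downhill half.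

Taken class by class, 87 classes computed alike: the classes' saddle points lie at a median of 27% in the third with the most downhill median reaction energies (-107.9 kcal/mol to -31.5 kcal/mol), 39% in the middle third, 51% in the third at the uphill end (-9.5 kcal/mol to +39.7 kcal/mol); this step's class, at -34.6 kcal/mol, belongs to the first third; for related steps textbooks know this direction, the more downhill the earlier the saddle point, as the Hammond postulate.

In this step's class the bonds have come within 5 points of the class's median in eight of ten or more of the steps: so much to allow for on a next step of the class; less far the more downhill that next step is. For steps of this kind the more reliable ωB97M-V/def2-TZVP puts the reaction energy about 10 kcal/mol lower than B3LYP-D3(BJ)/def2-SVP does, which would make it about -36 kcal/mol for this step. At ωB97M-V/def2-TZVP the median reaction energy for this step's class would be about -45 kcal/mol in place of -34.6 kcal/mol.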